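`O=C1CC[N+:1](=[CH2:6])[N-:3]1.Fc1ccc(C[C:8]#[CH:5])cc1`

Note to self: pin down what "the barrier" actually means for this one step.

Reacting atoms and their neighbours. N3 carries the negative formal charge and has the ring carbonyl carbon next to it. N1 carries the positive formal charge, and the methylene carbon C6 is bonded to it by a double bond. On the other molecule, C5 is the alkyne end that keeps its hydrogen, and C8 holds a benzyl group with fluorine in the para position. The whole step as drawn: `O=C1CC[N+:1](=[CH2:6])[N-:3]1.Fc1ccc(C[C:8]#[CH:5])cc1>>O=C1CC[N:1]2[CH2:6][CH:5]=[C:8](Cc3ccc(F)cc3)[N:3]12`.

The step drawn here, read from left to right, is a 1,3-dipolar cycloaddition of an azomethine imine to an alkyne.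

Reading across the arrow, C6-C5 and N3-C8 are the two new bonds. C6-N1 drops to a single bond and C5-C8 drops to a double bond, so a new ring closes through N1 and N3.

What is still open: how high is the saddle point between these two ends, how far does that number move with the kind of energy quoted, and where does the step end up?

Energies are given in electronic energy at ωB97M-V/def2-TZVP//B3LYP-D3(BJ)/def2-SVP in the gas phase and a barrier is counted from the separated molecules, unless something else is named. The saddle point lies at a barrier of 6.8 kcal/mol above the separated molecules, in electronic energy at ωB97M-V/def2-TZVP//B3LYP-D3(BJ)/def2-SVP in the gas phase.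

Now up the ladder of energy kinds, same saddle point each time. Next comes a barrier of 8.2 kcal/mol above the separated molecules, in electronic energy with zero-point energy at ωB97M-V/def2-TZVP//B3LYP-D3(BJ)/def2-SVP in the gas phase. The following rung has a barrier of 7.6 kcal/mol above the separated molecules, in enthalpy at ωB97M-V/def2-TZVP//B3LYP-D3(BJ)/def2-SVP in the gas phase. Then the calculation arrives at a barrier of 22.2 kcal/mol above the separated molecules, in free energy (harmonic, 1 atm) at ωB97M-V/def2-TZVP//B3LYP-D3(BJ)/def2-SVP in the gas phase. As a shift, going from electronic energy to free energy (harmonic, 1 atm) at B3LYP-D3(BJ)/def2-SVP in the gas phase raises the barrier, counted from the separated molecules, by 15.4 kcal/mol.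

The treatment of low modes after Grimme gives each vibration an entropy between that of a harmonic oscillator and that of a free rotor, closer to the rotor the softer the vibration, while zero-point energy and enthalpy stay harmonic. With that treatment the saddle point stands at a barrier of 22.6 kcal/mol above the separated molecules, in free energy (low modes after Grimme, 1 atm) at ωB97M-V/def2-TZVP//B3LYP-D3(BJ)/def2-SVP in the gas phase.

The standard state is the remaining switch, and it applies to both free energies. The harmonic one becomes a barrier of 20.3 kcal/mol above the separated molecules, in free energy (harmonic, 1 M) at ωB97M-V/def2-TZVP//B3LYP-D3(BJ)/def2-SVP in the gas phase. The one with Grimme's low modes becomes a barrier of 20.7 kcal/mol above the separated molecules, in free energy (low modes after Grimme, 1 M) at ωB97M-V/def2-TZVP//B3LYP-D3(BJ)/def2-SVP in the gas phase.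

Where does the step lead? The step has a reaction energy of -52.6 kcal/mol between the minima at the two ends of the path, in electronic energy at ωB97M-V/def2-TZVP//B3LYP-D3(BJ)/def2-SVP in the gas phase. The calculation also finds a reaction energy of -53.5 kcal/mol between the minima at the two ends of the path, in electronic energy at B3LYP-D3(BJ)/def2-SVP in the gas phase.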